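Study notes on one step, as drawn: `C[CH:6]=[CH2:5].C[N:9](C)[CH:4](O)[CH3:7]>>C[CH:6]([CH3:5])[N:9](C)C.O[CH:4]=[CH2:7]`.

Start with what sits where. C6 carries a methyl group and a hydrogen, and it is double-bonded to C5, a methylene end. C4 carries the hydroxyl group, a hydrogen, the nitrogen N9 and the methyl carbon C7. N9 has two methyl groups besides its bond to C4. H7 is one of the three hydrogens on C7.

Now compare the two sides of the arrow. Two bonds form, C5-H7 and C6-N9, and two break, H7-C7 and N9-C4. C4-C7 rises to a double bond, and C6-C5 drops to a single bond. So H7 moves from C7 to C5, N9 moves from C4 to C6, and the second partner leaves as an enol. The reacting atoms form a ring of six atoms at the transition state: H7, C5, C6, N9, C4 and C7.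

What would one expect from the structures alone? The forecaster reasoned that the oxygen lone pair of the hydroxyl group would push electron density into C4 as the bond to N9 lengthened. The forecaster concluded that N9-C4 should loosen ahead of the new bond C6-N9. The forecaster inferred a transition state midway between the two ends because the cleavage of N9-C4 would lead while the other bonds were partly made. The rearrangement should pass through a single stage, with one saddle and no intermediate. The forecaster thought the transfer of H7 would be the costly part, since C7-H7 was a plain aliphatic bond that would become activated only as the double bond developed. It reasoned that a plain alkene offered no charge to drive the transfer, and it guessed a value for the barrier on those grounds.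

Now the calculation. Before any energy, the bookkeeping for these notes: barriers are counted from the complex of the two partners; unless something else is named they are given in electronic energy, in the gas phase, at B3LYP-D3(BJ)/def2-SVP. The bonds get their own convention: charges are IAO charges and bond orders are Wiberg bond orders in the IAO basis.

How many stages does the path run through? The blind forecast that the path would run in one stage holds: the path runs in one stage.

How high does it go? The climb to the saddle point comes out as a 61.9 kcal/mol barrier in electronic energy above the complex of the two partners at B3LYP-D3(BJ)/def2-SVP in the gas phase. Beside it stands a 63.4 kcal/mol barrier in electronic energy above the complex of the two partners at ωB97M-V/def2-TZVP//B3LYP-D3(BJ)/def2-SVP in the gas phase. On the height of the climb: the blind forecast of 45.0 kcal/mol for the barrier in electronic energy above the complex of the two partners at B3LYP-D3(BJ)/def2-SVP in the gas phase was 16.9 kcal/mol too low.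

Where on the path is that saddle point? The transition state lies at 45% of the stretch of the path in which the bonds change. What to look at there: the two bonds around H7 and the two bonds around N9, each with its length and its bond order. 45% into the stretch of the path in which the bonds change, the electronic energy at B3LYP-D3(BJ)/def2-SVP in the gas phase stands at 61.9 kcal/mol above the complex of the two partners; C5-H7 is 1.40 Å long (bond order 0.49), C6-N9 is 1.71 Å long (0.71), H7-C7 is 1.48 Å long (0.44), N9-C4 is 1.56 Å long (0.84). The blind forecast that the transition state would be central holds: judged by how far the bond changes have come, the transition state is central.

Next, take the bonds in pairs, beginning with the pair around H7. Along the path H7-C7 and C5-H7 change together. Then the pair around N9, the one that carries the nitrogen across. C6-N9 is half changed at 33% of the stretch of the path in which the bonds change, and N9-C4 is half changed at 72% of that stretch. As for the sequence at N9, the blind forecast that N9-C4 would change before C6-N9 along the path does not hold: along the path N9-C4 lags behind C6-N9. Now set the carbon-hydrogen bond that breaks against the carbon-nitrogen bond that breaks. Along the path N9-C4 lags behind H7-C7.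

How do the four bonds stand at the next point worth a look, close to where the N9-C4 change has reached its midpoint? 75% into the stretch of the path in which the bonds change, the electronic energy at B3LYP-D3(BJ)/def2-SVP in the gas phase stands at 44.7 kcal/mol above the complex of the two partners; C5-H7 is 1.10 Å long (bond order 0.89), C6-N9 is 1.53 Å long (0.93), H7-C7 is 2.07 Å long (0.06), N9-C4 is 1.81 Å long (0.47).

Then the edge of the stretch, with the same four bonds once more in view. 100% into that stretch the energy stands at 25.2 kcal/mol; C5-H7 is 1.09 Å long (bond order 0.94), C6-N9 is 1.48 Å long (0.98), H7-C7 is 2.24 Å long (0.02), N9-C4 is 2.14 Å long (0.16).

At 100% of that stretch the path is not yet at its end: the energy there lies 24.2 kcal/mol above the minimum at the product end of the path. The calculation gives a 1.0 kcal/mol reaction energy in electronic energy between the minima at the two ends of the path at B3LYP-D3(BJ)/def2-SVP in the gas phase.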